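Which bonds have to be made and broken in `C[S:3][O:2][C@H:5](c1cccc(C#N)c1)[C:1]#[CH:8]>>C[S@:3]([CH:8]=[C:1]=[CH:5]c1cccc(C#N)c1)=[O:2]`? C8-S3 has to be made, and C5-O2 has to be broken. As drawn, from left to right, this step is a [2,3]-sigmatropic rearrangement of a propargylic sulfenate to an allenyl sulfoxide.

What do you have on the left? In `[CH:8]#[C:1][C@H:5]([O:2][S:3]C)c1cccc(C#N)c1`, S3 carries a methyl group and is joined by a single bond to O2, and O2 is joined to C5. C5 is a stereocentre: it bears one hydrogen, a benzene ring with a cyano group in the meta position, and C1. C1 is the inner carbon of a terminal alkyne, and C8 is its end, with one hydrogen.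

And on the right? In `C[S@@:3](=[O:2])[CH:8]=[C:1]=[CH:5]c1cccc(C#N)c1`, S3 is the stereocentre, bearing the methyl group, O2 and C8. O2 now has sulfur as its only partner, and O2-S3 rises to a double bond. C1-C5 rises to a double bond as well. C8-C1, a triple bond on the left, is a double bond on the right. C1 stands between those two double bonds, which makes the chain of C8, C1 and C5 an allene, with the benzene ring on C5 at one end and sulfur on C8 at the other.

Electronic energies in the gas phase are used throughout; both levels are run on one set of geometries, from B3LYP-D3(BJ)/def2-SVP; reaction energies are differences between the reactant and the product, each at its lowest located minimum. This step's reaction energy reads -4.5 kcal/mol at M06-2X/def2-TZVP and -6.4 kcal/mol at ωB97M-V/def2-TZVP; the shift is -1.9 kcal/mol. Over 138 counted steps of this class, the median shift is -2.6 kcal/mol and eight of ten fall between -3.4 kcal/mol and -1.9 kcal/mol; this step, not one of those counted, lies at the upper end of that span. As to a further step of the class, the reaction energy at ωB97M-V/def2-TZVP is estimated as the one at M06-2X/def2-TZVP less 2.6 kcal/mol, with a margin of 0.8 kcal/mol, as far as that span reaches from the median; the margin is on the shift between the two levels alone, not on how accurate either level is. Applied to this step, the rule turns -4.5 kcal/mol into -7.1 kcal/mol (less 2.6 kcal/mol), against -6.4 kcal/mol at ωB97M-V/def2-TZVP, 0.7 kcal/mol away, inside the margin; without the median shift the two values lie 1.9 kcal/mol apart.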